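At the reactant end of the path, before any bond has started to change, there is one molecule, `COC1=C(c2ccccn2)COC(=O)C1`. The step as drawn is `CO[C:3]1=[C:1](c2ccccn2)[CH2:6][O:7][C:5](=O)[CH2:2]1>>CO[C:3]([C:1](c1ccccn1)=[CH2:6])=[CH2:2].O=[C:5]=[O:7]`. As drawn, from left to right, this step is a retro-hetero-Diels-Alder loss of carbon dioxide from a 3,6-dihydro-2-pyranone to a diene.

What does the ring of the reactant hold? Start at its carbon-carbon double bond, C3-C1, and walk round: C1 is joined to the methylene carbon C6, C6 to the ring oxygen O7, O7 to the carbonyl carbon C5, C5 to a second methylene carbon, C2, and C2 back to C3. That is a six-membered ring of five carbons and one oxygen, and O7 with C5 is an ester link within it.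

Which groups sit on these atoms? C3 carries a methoxy group, bonded through its oxygen. C1 carries a pyridyl group, bonded through the ring carbon next to the pyridine nitrogen. C5 carries the carbonyl oxygen, which stands outside the ring. C2 and C6 each carry two hydrogens and no other group, and O7 carries nothing beyond its two ring neighbours. The methoxy group and the pyridyl group stand on the two ends of the double bond, C3 and C1; C2 is a neighbour of C3 and C6 a neighbour of C1.

Which bonds must go? Two bonds break: C2-C5, between a methylene carbon and the carbonyl carbon, and C6-O7, between the other methylene carbon and the ring oxygen. On one side of the ring these two are separated by O7-C5 alone; on the other side by the chain of C2-C3, C3-C1 and C1-C6. No bond forms between atoms that were apart in the reactant.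

What is left when both are cut? The ring opens and the atoms part into two molecules. C5 departs with O7 and the carbonyl oxygen, and O7-C5 rises to a double bond. That molecule is carbon dioxide, `O=C=O`. The four carbons C2, C3, C1 and C6 stay joined as a chain. In it C2-C3 rises to a double bond, C1-C6 rises to a double bond, and C3-C1 drops to a single bond. The chain is the diene `C=C(OC)C(=C)c1ccccn1`.

What does the diene bear? C2 and C6 are its two methylene ends. The methoxy group stays on C3 and the pyridyl group on C1, the two inner carbons, now joined by the single bond between the two double bonds.

A bond's progress is the share made of its change in Wiberg bond order from end to end of the path; the energies, electronic, in the gas phase, at B3LYP-D3(BJ)/def2-SVP, count from the minimum at the reactant end of the path. The step has a barrier of 32.9 kcal/mol and a reaction energy of -0.4 kcal/mol. The saddle point in numbers: C2-C5 1.70 Å (bond order 0.69) and C6-O7 2.25 Å (bond order 0.25).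

The 494 steps of its class, computed alike, have a median of 53% for how far the two breaking bonds have come at the saddle point, and eight of ten lie between 50% and 56%; here it is 50% on the mean: this step lies at the lower edge of that span, within a point of its end. Up to a reaction energy of -0.4 kcal/mol, their median, these steps make up the half with the lower reaction energies, with saddle points at a median of 53%; the other half at 54%: within a point of each other: in this class the two halves do not part; this step is of the half with the lower reaction energies. Its class beside two others computed alike, in the order of their median reaction energies; each gives that median and the median of how far the bonds have come at the saddle points: 35 steps of the kind a 1,3-dipolar cycloaddition of a nitrile ylide to an imine: -56.2 kcal/mol, 26%; 35 steps of the kind a haloboration of an alkyne, boron and the halogen adding to one side over four centres: -12.2 kcal/mol, 41%; this step's own class, 494 steps: -0.4 kcal/mol, 53%. In 0 of every 100 steps of this step's class the bond that stands in C2-C5's place is further along at the saddle point than the one in C6-O7's, in 100 the other way round; in 0 the two are level or no call can be made; in this step C6-O7 is the further along. On a next step of this step's class allow for 3 points to either side of the class's median: eight of ten or more of its steps lie within that.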